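What sits on the reacting atoms, before anything moves? The step as drawn is `COC(=O)[CH:7]=[N+:4]=[N-:3].Fc1cc(F)cc(C[C:8]#[CH:2])c1>>COC(=O)[C@@H:7]1[N:4]=[N:3][C:8](Cc2cc(F)cc(F)c2)=[CH:2]1`. C7 carries one hydrogen and the ester group, and N4 stands between C7 and the terminal N3. On the alkyne, C2 is the terminal carbon with its hydrogen, and C8 carries a methylene group bonded to the difluorophenyl ring.

As drawn, from left to right, this step is a 1,3-dipolar cycloaddition of a diazo compound to an alkyne.

What must change? The new bonds are C7-C2 and N3-C8, and they close a ring of five atoms. C7-N4 drops to a single bond, and the triple bond C2-C8 becomes a double bond.

A drawing holds no energy, so what could be reasoned from it alone? The forecaster judged that the substituent on the alkyne would neither activate nor deactivate it. The forecaster reasoned that the barrier would carry a distortion cost, because the dipole would lose its linear arrangement and the alkyne would have to bend at both carbons. For the overall energy, the forecaster reasoned that two new bonds would replace one pi bond of the alkyne and one pi component of the diazo unit, and that a conjugated ring would result.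

Any number needs its terms stated: what follows is electronic energy at ωB97M-V/def2-TZVP on geometries from B3LYP-D3(BJ)/def2-SVP in the gas phase, with each barrier counted from the separated molecules, wherever nothing else is named. How high is the climb, then? The calculation arrives at a 17.9 kcal/mol barrier at ωB97M-V/def2-TZVP//B3LYP-D3(BJ)/def2-SVP in the gas phase, in electronic energy, above the separated molecules. The blind forecast of 23.0 kcal/mol for the barrier in electronic energy above the separated molecules at ωB97M-V/def2-TZVP//B3LYP-D3(BJ)/def2-SVP in the gas phase lies 5.1 kcal/mol over the calculated value.

From where should that count start? The partners also form a complex, and the same saddle point carries a 23.6 kcal/mol barrier at ωB97M-V/def2-TZVP//B3LYP-D3(BJ)/def2-SVP in the gas phase, in electronic energy, above the complex of the two partners. How far apart do the two starting points lie? Counted from the complex of the two partners the barrier in electronic energy at B3LYP-D3(BJ)/def2-SVP in the gas phase is 8.8 kcal/mol higher than counted from the separated molecules. Keep basis-set superposition in mind: with a double-zeta basis, partners that sit close use each other's basis functions, so the complex and the saddle point both come out a few kcal/mol too low relative to the separated molecules.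

What remains to be tested is the method, with the geometries left untouched. With the saddle point and the minima on both sides kept as optimised at B3LYP-D3(BJ)/def2-SVP, the barrier in electronic energy above the separated molecules in the gas phase comes to 12.3 kcal/mol at B3LYP-D3(BJ)/def2-SVP, 20.5 kcal/mol at M06-2X/def2-TZVP, 18.5 kcal/mol at ωB97X-D/6-311+G(d,p) and 17.9 kcal/mol at ωB97M-V/def2-TZVP. The shifts from the geometry's own level deserve a separate look. Going from B3LYP-D3(BJ)/def2-SVP to M06-2X/def2-TZVP//B3LYP-D3(BJ)/def2-SVP, in electronic energy in the gas phase, raises the barrier, counted from the separated molecules, by 8.2 kcal/mol. Going from B3LYP-D3(BJ)/def2-SVP to ωB97X-D/6-311+G(d,p)//B3LYP-D3(BJ)/def2-SVP, in electronic energy in the gas phase, raises the barrier, counted from the separated molecules, by 6.2 kcal/mol.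

And what of a surrounding medium? For toluene, going from the gas phase to a conductor-like polarizable continuum model of toluene at B3LYP-D3(BJ)/def2-SVP, in electronic energy, raises the barrier, counted from the separated molecules, by 1.4 kcal/mol; going from the gas phase to the SMD (solvation model based on density) continuum model of toluene at B3LYP-D3(BJ)/def2-SVP, in electronic energy, moves the barrier, counted from the separated molecules, by 1.0 kcal/mol: the two values count as about the same. For acetonitrile, going from the gas phase to a conductor-like polarizable continuum model of acetonitrile at B3LYP-D3(BJ)/def2-SVP, in electronic energy, raises the barrier, counted from the separated molecules, by 2.5 kcal/mol; going from the gas phase to the SMD (solvation model based on density) continuum model of acetonitrile at B3LYP-D3(BJ)/def2-SVP, in electronic energy, raises the barrier, counted from the separated molecules, by 1.7 kcal/mol.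

One question is left: where does the step lead once the ring has closed? The step ends with a reaction energy of -49.1 kcal/mol at ωB97M-V/def2-TZVP//B3LYP-D3(BJ)/def2-SVP in the gas phase, in electronic energy, between the separate, relaxed molecules of the two sides. The blind forecast of -40.0 kcal/mol for the reaction energy in electronic energy between the separate, relaxed molecules of the two sides at ωB97M-V/def2-TZVP//B3LYP-D3(BJ)/def2-SVP in the gas phase lies 9.1 kcal/mol over the calculated value. The path has a reaction energy of -43.4 kcal/mol at ωB97M-V/def2-TZVP//B3LYP-D3(BJ)/def2-SVP in the gas phase, in electronic energy, between the minima at the two ends of the path. Its ends also carry a reaction energy of -39.5 kcal/mol at B3LYP-D3(BJ)/def2-SVP in the gas phase, in electronic energy, between the minima at the two ends of the path.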